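Look at the reacting atoms in `[CH2:7]=[O+:3][O-:8].CC(=O)N(C)[CH:9]=[CH2:1]>>CC(=O)N(C)[C@@H:9]1[CH2:7][O:3][O:8][CH2:1]1`: C9 of the alkene carries one hydrogen and an amide nitrogen, that nitrogen bearing a methyl group and an acetyl group, while C1, the other alkene carbon, is a bare methylene end. As drawn, from left to right, this step is a 1,3-dipolar cycloaddition of a carbonyl oxide to an alkene. The partner of the alkene is a chain of three atoms: C7 is a methylene carbon double-bonded to O3, O3 carries the formal positive charge, and O8, bonded to O3 alone, carries the formal negative charge. The product side holds one molecule, a five-membered ring of three carbons and two neighbouring oxygens, with no formal charges. Two new bonds close that ring: C7-C9 forms between the methylene carbon of the carbonyl oxide and the nitrogen-bearing alkene carbon, and O8-C1 forms between the end oxygen and the methylene end of the alkene. C7-O3 drops to a single bond. C9-C1 drops to a single bond as well. In the product, C9 has a hydrogen and the amide nitrogen as its two substituents outside the ring.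

A reaction energy is the difference between the separate, relaxed molecules of the two sides; the energies are electronic, in the gas phase; one set of geometries, optimised at B3LYP-D3(BJ)/def2-SVP, serves both levels. The reaction energy of this step is -56.6 kcal/mol at B3LYP/def2-SVP, -61.6 kcal/mol at B3LYP-D3(BJ)/def2-SVP: a shift of -5.0 kcal/mol. In this class, with 241 steps counted, the shift has its median at -5.2 kcal/mol; -6.5 kcal/mol to -4.5 kcal/mol holds eight of ten; among those counted, this step lies inside that span. With a further step of this class in hand, its reaction energy at B3LYP/def2-SVP less 5.2 kcal/mol stands for the one at B3LYP-D3(BJ)/def2-SVP, allowing 1.3 kcal/mol, that span's farthest reach from its median; such a margin covers the move from one level to the other and says nothing of the error left at the second. On this step: -56.6 kcal/mol less 5.2 kcal/mol gives -61.8 kcal/mol, against -61.6 kcal/mol at B3LYP-D3(BJ)/def2-SVP; the difference, 0.2 kcal/mol, is inside the margin.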